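A: On `c12n(C[C@H]([N:7](Cc3ccccc3)CCC[CH2:6][Br:9])C)c(nc1cccc2)S>>Sc1n(c2ccccc2n1)C[C@@H](C)[N+:7]1(CCC[CH2:6]1)Cc1ccccc1.[Br-:9]` the forecaster thought of the lone pair of N7 attacking C6 and expelling bromide. The step is a displacement of bromide by an amine of the same chain, which closes a ring.

B: What did it make of the charges?

A: The forecaster reasoned that charge separates when a neutral molecule gives a cation and a bromide anion. It argued that this separation should raise the barrier in the gas phase, with nothing there to stabilise it.

B: And on the other side of the ledger?

A: Bromide should be a good leaving group with a weak bond to C6. The nitrogen should be electron-rich and polarisable, given the benzyl group and the branched side chain. A five-membered ring should close easily.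

B: Anything around the leaving bromide?

A: Nearby polarised hydrogens might give the developing bromide some stabilisation, and the large aromatic groups could polarise around the developing cation.

B: Where did that leave its estimate?

A: The forecaster judged that these factors would offset part of the cost of separating charge. The forecaster concluded with a single figure for the barrier.

B: And the geometry?

A: The forecaster pictured a late transition state in the gas phase. It expected C6-Br9 to be stretched beyond its normal length. N7-C6 should be longer than a finished bond and should be formed to a good degree.

B: Then the calculation. How large is the barrier?

A: The neural network potential OrbMol v2 gave energies and coordinates. Gas-phase electronic energy is meant, measured from the minimum at the start of the path. The reactant faces a barrier of 28.8 kcal/mol. The blind guess of 23.0 kcal/mol for the barrier was 5.8 kcal/mol too low. The path started from a single starting conformer.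

B: And the balance of the step as a whole?

A: The step carries a reaction energy of 8.6 kcal/mol, between the path's two minima, with the products together as an ion pair.

B: Take the forming bond now.

A: GFN2-xTB provided the bond orders, of Wiberg's kind. The calculation places N7-C6 at 1.51 Å at the path's end. Next come a bond order of 0.35 for N7-C6 in the transition structure and N7-C6 at 2.00 Å at the saddle. The guess of 2.05 Å for N7-C6 was 0.05 Å too long.

B: And the carbon-bromine bond?

A: The chain carries C6-Br9 of length 1.95 Å at the path's reactant end. Next come a bond order of 0.54 for C6-Br9 in the transition state and C6-Br9 at 2.50 Å at the saddle. The forecast of 2.55 Å for C6-Br9 ended up 0.05 Å too long. The potential aims to copy ωB97M-V with def2-TZVPD. The uphill reaction energy belongs to the gas phase. A polar solvent stabilises the ammonium and bromide ions, and there such a ring closure runs downhill.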